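The groups at the reacting atoms can be read off the reaction as drawn: `C=C/[CH:2]=[N+:7](/C)[CH2-:5].CS[C:6]#[CH:9]>>C=C[C@@H:2]1[N:7](C)[CH2:5][CH:9]=[C:6]1SC`. In the molecule on the left, C2 carries one hydrogen and a vinyl group and is double-bonded to N7. N7 bears a methyl group and a formal positive charge, and its other neighbour is C5, a methylene end with a formal negative charge, which leaves this molecule with no net charge. Its partner is a small sulfide: a methylthio group sits on C6, C6 is triple-bonded to C9, and C9 carries one hydrogen. In the reaction, C2 bonds to C6 and C5 bonds to C9, and the new bonds C2-C6 and C5-C9 form in the same step. At the same atoms, C2-N7 drops to a single bond and C6-C9 becomes a double bond. The product contains a new five-membered ring of C2, N7, C5, C9 and C6 and has no formal charges: N7 is a neutral amine nitrogen, and C2 is a saturated ring carbon. 33 reactions that we have computed ourselves make up a card (a summary in numbers, counted over reactions of one class) of this reaction's class: each is, as drawn, a 1,3-dipolar cycloaddition of an azomethine ylide to an alkyne; these reactions all pair an azomethine ylide with a terminal alkyne; where a reaction has more than one path, the card counts the one that bonds the substituted carbon of the alkyne to the substituted carbon end of the dipole and takes the dipole in the form with the group on its substituted carbon end trans to its N-methyl group; in all they have 8 to 11 non-hydrogen atoms. A barrier counts from the separated molecules; all energies are electronic, at ωB97M-V/def2-TZVP//B3LYP-D3(BJ)/def2-SVP in the gas phase. The card's median barrier is 1.0 kcal/mol, and eight of ten of its barriers lie between -1.0 kcal/mol and 3.8 kcal/mol. Tried on its own members, each left out in turn, the median of the others misses the calculated barrier by 1.9 kcal/mol on the mean; 58% of these estimates lie within two kcal/mol. For this reaction the estimate, the median of the other members, is 1.1 kcal/mol. For this reaction the calculation gives a barrier of -1.9 kcal/mol. Counted from the separated molecules this barrier is negative: the two first bind to a complex, and the saddle point still lies below where they started. Held against the range that eight in ten of the card's barriers fill, this barrier lies under its lower end. The estimate is 3.0 kcal/mol too high; this miss is larger than the card's mean error, 1.9 kcal/mol. For the two forming bonds the card keeps two counts: one of the shorter and one of the longer in each reaction; at the saddle point, the shorter forming bond (C5-C9 here) spans 2.29 Å to 2.53 Å over the card's middle eight tenths, is estimated at 2.44 Å and calculated at 2.37 Å; the longer forming bond (C2-C6 here) spans 2.52 Å to 2.72 Å over the card's middle eight tenths, is estimated at 2.60 Å and calculated at 2.73 Å.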